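Every bond and every ring stays in place on both sides of this step, and start and end share a single drawing: `c1n(-c2ccc(C(=O)[N:2](CC)[C@H:1]3[CH2:3][N:4]([CH2:6][CH2:5][CH2:7]3)[CH2:8]c3cccc(c3)C(F)(F)F)cc2OC)cc(C)n1`. The moving part is the ring of C1, C3, N4, C6, C5 and C7. The motion is a piperidine ring passing out of its chair. Two substituents ride along with it, the amide nitrogen N2 on C1 and the benzyl carbon C8 on N4. Both energies and geometries were produced by a neural network potential named OrbMol v2.

The forecaster began with the starting chair, content with the amide nitrogen at C1 but wary of N4, where C8 rubbed against hydrogens on C1 and C5 and left that chair somewhat strained. The parent ring served as the reference, and its nitrogen was taken to ease both the climb and the boat-like form through softer torsions and fewer hydrogens to eclipse. Leaving the chair was judged to swing C8 outward, releasing part of the strain on the way up and more of it in the boat-like form, while N4 could flatten or invert cheaply along the path. Against that, the forecaster weighed the crowded tertiary amide, which could sit less cleanly in the boat-like form and give a little energy back through eclipsing with C3 and C7. Any folding of the trifluoromethyl-bearing benzyl ring toward the aroyl ring was assumed to stay roughly conserved. The forecaster therefore settled on a barrier a little below the parent value and an endpoint moderately above the start.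

In the chair, N2 on C1 is equatorial and C8 on N4 is axial. The path starts from this chair, which need not be the lower one. The ring begins as a chair and finishes as a boat-like form. The potential stands in for ωB97M-V/def2-TZVPD. In the chair the ring's puckering amplitude is 0.57 Å, at the saddle point 0.54 Å, in the boat-like form 0.74 Å. At the transition state the total of the bond angles around N4 comes to 335°; it is about 335° in the chair and about 340° in the boat-like form. Barriers count from the first minimum, as gas-phase electronic energy. The step passes over a barrier of 7.1 kcal/mol. The barrier is that of one starting conformer. For the barrier the guess was 8.5 kcal/mol, 1.4 kcal/mol too high. The second minimum sits 4.7 kcal/mol above the first. The boat-like form is left with 2.4 kcal/mol for the reverse step. The forecast of 3.5 kcal/mol for the end minus the start lay 1.2 kcal/mol too low. The step stops short of the inverted chair, which was left out.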